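Bonds to make and break in `CCOc1cc[c:7]([O:5]/[C:6](C(F)(F)F)=[N:8]/C)cc1>>CCOc1cc[c:7]([N:8](C)[C:6](C(F)(F)F)=[O:5])cc1`: C7-N8 forms, C7-O5 breaks. As drawn, from left to right, this step is a Chapman rearrangement.

The left-hand molecule is an aryl imidate. Its centre is C6, a carbon with three partners as drawn: the trifluoromethyl group, O5 on a single bond and N8 on a double bond. N8 carries a methyl group and has no other partner besides C6. O5 is the bridge between C6 and the benzene ring, which it reaches at C7. That ring has six carbons, with C7 as one of them, and its one other substituent is an ethoxy group on the carbon para to C7. The ethoxy group, the trifluoromethyl group and the methyl group each stand on the same atom on both sides of the arrow.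

So the atoms to watch are O5, C6, N8 and C7. The aryl group changes partner: C7 is bonded to O5 on the left and to N8 on the right. Two further bonds change order. O5-C6 rises to a double bond, and C6-N8 drops to a single bond. No hydrogen changes place, neither side carries a formal charge, and the two structures are isomers.

New on the right, in `CCOc1cc[c:7]([N:8](C)[C:6](=[O:5])C(F)(F)F)cc1`, is a trifluoroacetamide unit: O5 is now a carbonyl oxygen with C6 as its sole partner, and N8 bears three carbons, namely the methyl carbon, C6 and C7.

B3LYP-D3(BJ)/def2-SVP, gas phase, for energies, geometries and harmonic frequencies alike; in this class one molecule passes through the saddle point, and both barriers count from the reactant at its lowest located minimum. Added here is the change in zero-point energy, the energy that a molecule's vibrations keep even at absolute zero. The barrier goes from 45.8 kcal/mol in electronic energy to 44.0 kcal/mol with zero-point energy: by -1.8 kcal/mol. In the 127 reactions counted for this class the median correction is -1.7 kcal/mol, four in five from -1.9 kcal/mol to -1.4 kcal/mol. For a further reaction of the class: its electronic barrier less 1.7 kcal/mol, margin 0.3 kcal/mol: enough in at least four of five counted reactions. Here: 44.1 kcal/mol with the median correction, 44.0 kcal/mol by the calculation: 0.1 kcal/mol apart, inside the margin.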